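Four bonds are at stake in `FC(F)[CH2:3][OH:6].C[C:9](CC(F)(F)F)=[O:4]>>FC(F)[CH:3]=[O:6].C[C@H:9](CC(F)(F)F)[OH:4]`: H3-C3 and O6-H6 have to break, and H3-C9 and H6-O4 have to form. As drawn, from left to right, this step is an uncatalysed transfer of two hydrogens from an alcohol to a carbonyl group.

Start by reading the two partners. The alcohol `[OH:6][CH2:3]C(F)F` carries H6 on O6 and H3 on C3, and C3 is joined to the difluoromethyl group. The carbonyl partner `C[C:9](=[O:4])CC(F)(F)F` has O4 double-bonded to C9, and C9 is joined to a methyl group and to a methylene that bears the trifluoromethyl group. One hydrogen sits on carbon and the other on oxygen, and both have to leave the alcohol for the carbonyl partner. H3 has to go over to C9, and H6 has to go over to O4. C3-O6 rises to a double bond and C9-O4 drops to a single bond, giving `O=CC(F)F` and `C[C@@H](O)CC(F)(F)F`.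

What I want from the calculation is plain: where the top of the path lies, what it costs, and how the two hydrogens travel. Two conventions for what comes next. Here the level is B3LYP-D3(BJ)/def2-SVP in the gas phase, energies are told in electronic energy and a barrier is measured from the complex of the two partners, save where something else is named. Bond orders are Wiberg bond orders in the IAO basis.

Start with H3 and H6, the two atoms in transit, and with the four bonds that hold them. The point at 24% of the stretch of the path in which the bonds change has an electronic energy at B3LYP-D3(BJ)/def2-SVP in the gas phase of 24.9 kcal/mol above the complex of the two partners, with 1.61 Å for H3-C9 (bond order 0.15), 1.41 Å for H6-O4 (0.21), 1.14 Å for H3-C3 (0.77), 1.01 Å for O6-H6 (0.66). The path runs in one stage.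

Where does the transition state lie on that stretch? The transition state comes at 39% of the stretch of the path in which the bonds change. How high is it? The climb to it comes out as a 35.4 kcal/mol barrier at B3LYP-D3(BJ)/def2-SVP in the gas phase, in electronic energy, above the complex of the two partners. Beside that stands a 41.0 kcal/mol barrier at ωB97M-V/def2-TZVP//B3LYP-D3(BJ)/def2-SVP in the gas phase, in electronic energy, above the complex of the two partners.

How far have the four bonds moved at that point? At the transition state the four forming and breaking bonds stand, on average, at 52% of their change in bond order; under 40% counts as early and over 60% as late, so it is central; the per cent of the stretch measures something else, the place on the way. How does each hydrogen stand between the bond it leaves and the bond it joins? H6-O4 and O6-H6 are about equally far along at the transition state, and at the transition state, H3-C3 and H3-C9 are about equally far along.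

Do the two new bonds, H3-C9 and H6-O4, change together or one after the other? Along the path H6-O4 and H3-C9 change together. And the two bonds that break, H3-C3 and O6-H6? H3-C3 is half changed at 39% of the stretch of the path in which the bonds change, and O6-H6 is half changed at 37% of that stretch.

Back to H3 and H6 beyond the transition state, with C9 and O4 as the atoms to watch. The point at 76% of the stretch of the path in which the bonds change has an electronic energy at B3LYP-D3(BJ)/def2-SVP in the gas phase of 23.6 kcal/mol above the complex of the two partners, with 1.12 Å for H3-C9 (bond order 0.82), 0.98 Å for H6-O4 (0.77), 1.72 Å for H3-C3 (0.10), 1.67 Å for O6-H6 (0.10). The point at 76% of that stretch is not the path's end: its energy stands 10.0 kcal/mol above the minimum at the product end of the path. The calculation gives a reaction energy of 13.6 kcal/mol at B3LYP-D3(BJ)/def2-SVP in the gas phase, in electronic energy, between the minima at the two ends of the path.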